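What stays fixed in both reactions? The alkyne `C#CC` is the same, and so is the change it undergoes, drawn here for one of the two: `C[C:3]#[CH:4].C[Si](C)(C)C[S:5][OH:7]>>C[Si](C)(C)C[S@@:5](/[CH:4]=[CH:3]/C)=[O:7]`. Two bonds form, C3-H7 and C4-S5, and one breaks, O7-H7, with the hydrogen passing from O7 to C3. C3-C4 is drawn triple in the alkyne and double in the product, and S5-O7 goes from single to double.

What differs is the group on S5. One member carries (trimethylsilyl)methyl, as in `C[Si](C)(C)C[S:5][OH:7]`, and the other carries cyclopentyl, as in `[OH:7][S:5]C1CCCC1`. The cyclopentyl group is a ring of five carbons. The change therefore sits directly on an atom that takes up a new bond, and in both members a carbon of the group is what S5 holds.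

A sceptic wants three things settled. Does the swap touch the barrier at all? What do the two transition states look like, bond by bond? Where does each reaction end?

Energies have to be defined before anything can be compared. What follows is electronic energy at ωB97M-V/def2-TZVP on geometries from B3LYP-D3(BJ)/def2-SVP in the gas phase, with each barrier counted from the separated molecules, wherever nothing else is named. On the barrier, then, going from the cyclopentyl member to the (trimethylsilyl)methyl member lowers the barrier in electronic energy above the separated molecules at ωB97M-V/def2-TZVP//B3LYP-D3(BJ)/def2-SVP in the gas phase by 1.2 kcal/mol, from 17.0 kcal/mol to 15.8 kcal/mol.

Now the transition states, and a measure for them. By bond order is meant the Wiberg bond order in the IAO basis, by charge the IAO charge, at B3LYP-D3(BJ)/def2-SVP. The group stands on S5. The bond to ask about next is C4-S5, then the two bonds at H7, and then the charges on the reacting atoms. Do any of these separate the two members? The two members are about the same in the share of its change in bond order that C3-H7 has made, the share of its change in bond order that C4-S5 has made, the share of its change in bond order that O7-H7 has made, the charge on C3, the charge on C4, the charge on S5, the charge on O7 and the charge on H7, all at the transition state.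

Within each member, how do the two bonds at H7 stand against each other? At the transition state of the cyclopentyl member, O7-H7 and C3-H7 are about equally far along, and at the transition state of the (trimethylsilyl)methyl member, O7-H7 and C3-H7 are about equally far along.

Where on the path do these saddle points lie? The transition state is early in both members.

What about the far end of the step? For the products, the reaction energy in electronic energy between the separate, relaxed molecules of the two sides at ωB97M-V/def2-TZVP//B3LYP-D3(BJ)/def2-SVP in the gas phase for the cyclopentyl member, -30.7 kcal/mol, and that for the (trimethylsilyl)methyl member, -30.9 kcal/mol, are about the same.

One check remains: how far does the effect on the barrier hang on the level of theory? The barrier in electronic energy above the separated molecules at B3LYP-D3(BJ)/def2-SVP in the gas phase for the cyclopentyl member, 11.1 kcal/mol, is higher than that for the (trimethylsilyl)methyl member, 9.6 kcal/mol.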